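Look at what sits on the reacting atoms before anything else. The alkyne `FC(F)(F)[C:5]#[CH:9]` has a triple bond between C5 and C9. C5 carries the trifluoromethyl group, and C9 carries a hydrogen. Its partner is `C[S:2][OH:6]`, where S2 bears a methyl group and O6, and O6 bears H6.

What can these two do? S2 can bond to one alkyne carbon while H6 leaves O6 for the other one, and there are two ways to pair them. Here is the one with sulfur on the terminal carbon: `FC(F)(F)[C:5]#[CH:9].C[S:2][OH:6]>>C[S@@:2](/[CH:9]=[CH:5]/C(F)(F)F)=[O:6]`. In this C9 route, C9-S2 forms, C5-H6 forms and O6-H6 breaks, giving `C[S@](=O)/C=C/C(F)(F)F`. Now swap the carbons: `FC(F)(F)[C:5]#[CH:9].C[S:2][OH:6]>>C[S@@:2]([C:5](C(F)(F)F)=[CH2:9])=[O:6]`. In this C5 route, C5-S2 forms, C9-H6 forms and O6-H6 breaks, giving `C=C([S@](C)=O)C(F)(F)F`, with sulfur and the trifluoromethyl group on one carbon.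

Which route should have the lower barrier, judging from the drawings alone? The forecaster reasoned that the trifluoromethyl group would polarise the triple bond. It thought that C9 would be the electrophilic end and that C5 would tolerate building negative charge. The forecaster pictured sulfur as the nucleophilic partner, and it reasoned that sulfur would reach for C9 while H6 would arrive as a proton at C5. The forecaster argued that sulfur on C5 would put the two heavy substituents on one carbon. The forecaster expected that the C9 route would have the lower barrier, and it expected a clear separation between the two.

For the energies, barriers are counted from the separated molecules; unless something else is named they are given in electronic energy, in the gas phase, at ωB97M-V/def2-TZVP//B3LYP-D3(BJ)/def2-SVP. The blind forecast that the sulfur at less substituted carbon path would have the lower barrier does not hold: the barrier in electronic energy above the separated molecules at ωB97M-V/def2-TZVP//B3LYP-D3(BJ)/def2-SVP in the gas phase on the sulfur at less substituted carbon path, 8.7 kcal/mol, is higher than that on the sulfur at more substituted carbon path, 7.6 kcal/mol. As for the size of the separation, the blind forecast of 4.0 kcal/mol for the gap by which the sulfur at less substituted carbon path would lie below the other, both barriers taken in electronic energy above the separated molecules at ωB97M-V/def2-TZVP//B3LYP-D3(BJ)/def2-SVP in the gas phase, came out 5.1 kcal/mol too large.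

What do the two saddle points look like? On the C9 route the optimised structure has C5-H6 at 1.61 Å and C9-S2 at 2.35 Å and O6-H6 at 1.07 Å at the transition state of the sulfur at less substituted carbon path. On the C5 route the calculation places C9-H6 at 1.58 Å and C5-S2 at 2.32 Å and O6-H6 at 1.08 Å at the transition state of the sulfur at more substituted carbon path.

How do the two routes compare? The sulfur at more substituted carbon path is favoured over the sulfur at less substituted carbon path, of the paths computed. As a gap, the barrier in electronic energy above the separated molecules at ωB97M-V/def2-TZVP//B3LYP-D3(BJ)/def2-SVP in the gas phase of the sulfur at less substituted carbon path lies 1.1 kcal/mol above that of the sulfur at more substituted carbon path.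

Now look inside each saddle point. How far has each bond come? Bond orders are Wiberg bond orders in the IAO basis, at B3LYP-D3(BJ)/def2-SVP. At the transition state of the sulfur at less substituted carbon path, C5-H6 is less advanced than C9-S2, and at the transition state of the sulfur at less substituted carbon path, O6-H6 and C5-H6 are about equally far along. C9-S2 is further along than O6-H6 at the transition state of the sulfur at less substituted carbon path. Turn to the other route. At the transition state of the sulfur at more substituted carbon path, C5-S2 is further along than C9-H6, and O6-H6 and C9-H6 are about equally far along at the transition state of the sulfur at more substituted carbon path. C5-S2 is further along than O6-H6 at the transition state of the sulfur at more substituted carbon path.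

Where do the saddle points stand along their paths? The transition state is early in both paths. Set side by side, the two paths are about the same in the O6-H6 distance, the mean share of their change in bond order that the three forming and breaking bonds have made and the synchronicity, all at the transition state.

And the products? The reaction energy in electronic energy between the separate, relaxed molecules of the two sides at ωB97M-V/def2-TZVP//B3LYP-D3(BJ)/def2-SVP in the gas phase on the sulfur at less substituted carbon path, -37.9 kcal/mol, is lower than that on the sulfur at more substituted carbon path, -36.4 kcal/mol.

How much does the gap hang on the method? The barrier in electronic energy above the separated molecules at B3LYP-D3(BJ)/def2-SVP in the gas phase on the sulfur at more substituted carbon path, 1.8 kcal/mol, is lower than that on the sulfur at less substituted carbon path, 3.3 kcal/mol.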